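`COC[C:6]1=[CH:4][CH:2]=[CH:5][C@@H:1]1[B:3](OC)OC>>COC[C:6]1([B:3](OC)OC)[CH:4]=[CH:2][CH:5]=[CH:1]1`

`CO[B:3](OC)[C@H:1]1[CH:5]=[CH:2][CH:4]=[C:6]1c1ccncc1>>CO[B:3](OC)[C:6]1(c2ccncc2)[CH:1]=[CH:5][CH:2]=[CH:4]1`

As drawn, from left to right, either reaction is a [1,5]-sigmatropic shift of a boryl group around a cyclopentadiene ring.

One group is swapped between the two structures: the methoxymethyl member carries a methoxymethyl group on C6, and the 4-pyridyl member carries a 4-pyridyl ring on that same atom. The methoxymethyl group is a methylene carbon bonded to the ring and capped by a methoxy oxygen. The 4-pyridyl group is a six-membered ring with one nitrogen, joined through the carbon across from that nitrogen. Everything else is shared. Each reactant is a five-membered carbon ring with two double bonds and one saturated carbon. That saturated carbon, C1, bears one hydrogen and a dimethoxyboryl group, whose boron is B3. Going round the ring from C1, the atoms are C6, C4, C2 and C5, and C5 is bonded back to C1. The ring double bonds are C6-C4 and C2-C5. In both members, B3-C6 forms and B3-C1 breaks in the same step, so the boron passes from C1 to the neighbouring ring carbon. C1-C5 and C4-C2 each rise to a double bond, and C6-C4 and C2-C5 each drop to a single bond. The varied group therefore sits directly on the atom that gains the boron, and next to C1, the atom that loses it. Each product is a cyclopentadiene ring with C6 as its saturated carbon, bearing both B3 and the varied group. C1 keeps its hydrogen and now stands in a ring double bond.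

The barriers are given at B3LYP-D3(BJ)/def2-SVP, in the gas phase, all of them; at 1.0 kcal/mol or less a gap counts as too close to call; the zero of both barriers is the reactant at its lowest located minimum; no structure is optimised anew for the other kind of energy: geometries and harmonic frequencies are those of B3LYP-D3(BJ)/def2-SVP; the free energies are for 298.15 K, each molecule taken as an ideal gas at 1 atm.

In electronic energy the barrier is 17.9 kcal/mol for the methoxymethyl member and 21.9 kcal/mol for the 4-pyridyl member: the methoxymethyl member has the lower barrier, by 4.0 kcal/mol.

In free energy, the methoxymethyl member has a barrier of 18.4 kcal/mol and the 4-pyridyl member one of 21.5 kcal/mol: the two lie 3.1 kcal/mol apart, and the methoxymethyl member has the lower barrier.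

Going from electronic energy to free energy, the barrier of the methoxymethyl member moves by +0.5 kcal/mol, that of the 4-pyridyl member by -0.4 kcal/mol; the gap between the two, counted as the 4-pyridyl member's barrier less the methoxymethyl member's, changes from +4.0 kcal/mol to +3.1 kcal/mol, by 0.9 kcal/mol.

Over 71 counted pairs, made of 53 reactions of this class, by size, the median move is 0.6 kcal/mol for a barrier and 0.3 kcal/mol for a gap, and eight gaps of ten move by 0.7 kcal/mol or less; counted over the 45 pairs whose gap is called in electronic energy: the same order in free energy in 36, the other order in none, too close to call in 9; the count takes in this pair too.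

Where a further pair of the class comes in, carry the gap over from electronic energy to free energy unchanged and allow 0.7 kcal/mol, which covers eight cases of ten; a barrier by itself moves by 0.6 kcal/mol in the median, at least twice as far as a gap (0.3 kcal/mol); the 0.7 kcal/mol comes from the spread of the gaps' moves and says nothing of the error of the harmonic treatment.

This pair's own move of the gap, 0.9 kcal/mol, lies beyond the 0.7 kcal/mol that covers eight cases of ten; the pair's order holds: the methoxymethyl member has the lower barrier in electronic energy and in free energy.

How often such an estimate holds was counted on some computed cases of the class; for further cases it may hold less often.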